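We have one starting structure and two paths, and the list of bonds will not tell the paths apart. Let us draw it: `N#CC[C@@H]1C(=O)C=C1Cl` is a four-membered ring with a ketone, a ring double bond, a chlorine and a cyanomethyl group. With the atoms labelled, it is `N#CC[C@@H:7]1[C:2](=O)[CH:4]=[C:1]1Cl`. C2 is the ketone carbon, C1 bears the chlorine, C4 bears a hydrogen, and the cyanomethyl group stands on the stereocentre C7. Going round the ring, C7 is bonded to C2, C2 to C4, C4 to C1, and C1 back to C7.

Now we open the ring. C2-C7 breaks. C2-C4 rises to a double bond, and C2 ends up as the central carbon of a ketene. C1-C7 rises to a double bond, and C4-C1 drops to a single bond. The chlorine, the oxygen and the cyano group stand outside the change, and what we are left with is an open chain.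

Written out for the E-alkene path, the whole change is `N#CC[C@@H:7]1[C:2](=O)[CH:4]=[C:1]1Cl>>N#CC/[CH:7]=[C:1](/Cl)[CH:4]=[C:2]=O`, and it ends at `N#CC/[CH:7]=[C:1](/Cl)[CH:4]=[C:2]=O`. The Z-alkene path has the same list of bonds and ends at `N#CC/[CH:7]=[C:1](\Cl)[CH:4]=[C:2]=O`. Atom by atom, the two products are joined in the same way. They differ in the arrangement about C1-C7, and that arrangement is all that gives each path its name.

Let us write our questions on the board. Where along the way does each saddle point stand? How high is each barrier? Does the stretching of C2-C7 differ between the two transition states? Do the two products differ in energy?

Before we say how far any bond has moved, we need a convention: the bond orders are of Wiberg's kind, in the IAO basis, at B3LYP-D3(BJ)/def2-SVP. Now we can place the two saddle points on their paths, and in the calculation the transition state is central in both paths.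

Next come the heights, and the convention for them needs stating: the level is ωB97M-V/def2-TZVP//B3LYP-D3(BJ)/def2-SVP in the gas phase and the energies are given in electronic energy, unless something else is named; a barrier is counted from the reactant at its lowest located minimum. Setting the two paths side by side, going from the E-alkene path to the Z-alkene path lowers the barrier in electronic energy above the reactant at its lowest located minimum at ωB97M-V/def2-TZVP//B3LYP-D3(BJ)/def2-SVP in the gas phase by 3.4 kcal/mol, from 29.3 kcal/mol to 25.9 kcal/mol. For this pair of rivals, the Z-alkene path is favoured over the E-alkene path, of the paths computed.

What do the two transition states look like around the breaking bond? In the optimised structures, the two paths are about the same in the C2-C7 distance and the share of its change in bond order that C2-C7 has made, all at the transition state.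

Now we go to the far end of each path, to the two open chains. Comparing them with the ring, the reaction energy in electronic energy between the separate, relaxed molecules of the two sides at ωB97M-V/def2-TZVP//B3LYP-D3(BJ)/def2-SVP in the gas phase on the E-alkene path, -0.7 kcal/mol, and that on the Z-alkene path, -1.6 kcal/mol, are about the same.

Last on the board come the two barriers from the geometry calculation itself: the barrier in electronic energy above the reactant at its lowest located minimum at B3LYP-D3(BJ)/def2-SVP in the gas phase on the E-alkene path, 26.4 kcal/mol, is higher than that on the Z-alkene path, 22.6 kcal/mol.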